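Student: In this reaction, which bonds change, and how should I read the barrier of the step?

Tutor: Let us take it from the drawing: `[H]/[N:4]=[C:9](/[CH:1]=[C:7](/C)O)[NH2:6]>>C[C:7](O)([CH:1]=[C:9]=[NH:4])[NH2:6]`. One molecule stands on the left, and its reacting atoms form a chain. C9 is the carbon of an amidine: it bears the amino nitrogen N6 and, by a double bond, the nitrogen N4, which carries one hydrogen. Its third neighbour is C1, a carbon with one hydrogen, joined by a double bond to C7. C7 bears a methyl group and a hydroxyl group. This end of the molecule is an enol.

A class here gathers steps in which the same bonds change; in this step a carbon-nitrogen bond forms, a carbon-nitrogen bond breaks, a carbon-carbon single bond becomes a double bond and a carbon-carbon double bond becomes a single bond; its fellow members are steps that start from one molecule, from two public data sets, recomputed here. The sorting looks at the changing bonds and at which of them share an atom, at nothing beyond in the molecule; the members hold up to 9 non-hydrogen atoms.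

In this step N6 changes its carbon. The bond C9-N6 breaks and the new bond C7-N6 forms. C7-C1 drops to a single bond, and C9-C1 rises to a double bond. At the saddle point four of the five labelled atoms, N6, C9, C1 and C7, form a ring, and N4 lies outside it. The product, `C[C:7]([NH2:6])(O)[CH:1]=[C:9]=[NH:4]`, is a ketenimine: C9 now bears two double bonds, one to C1 and one to N4, and C7 now bears four single bonds, to the amino group, the hydroxyl group, the methyl group and C1.

Both barriers count from the minimum at the reactant end of the path, at B3LYP-D3(BJ)/def2-SVP in the gas phase, with geometries and harmonic frequencies of that level; in this class one molecule passes through the saddle point. The energy that vibrations keep at absolute zero, the zero-point energy, differs between starting point and saddle point: that difference is added to the electronic barrier. This step's barrier is 64.4 kcal/mol in electronic energy and 62.5 kcal/mol with zero-point energy: a correction of -1.9 kcal/mol. -1.8 kcal/mol is the median correction over 165 of the class's steps, and -2.9 kcal/mol to -1.1 kcal/mol holds four in five of them; the step told here lies inside that range. An estimate for a further step of the class: its electronic barrier with 1.8 kcal/mol taken off, give or take 1.1 kcal/mol; at least four counted steps in five bear that out. On this step the rule predicts 62.6 kcal/mol, the calculation finds 62.5 kcal/mol, 0.1 kcal/mol away, inside the margin.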